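What actually changes in the bonds when this four-membered ring opens?

Start with the groups on the drawing. In the reactant, `C[C@@H:7]1[CH:3]=[C:8](C2CC2)[O:6]1`, C7 is a stereocentre carrying a methyl group and a hydrogen, C8 carries a cyclopropyl group, and C3, between them, carries one hydrogen. The ring holds four atoms, with O6 bonded to both C7 and C8 and a double bond joining C3 and C8. On the product side stands `C/[CH:7]=[CH:3]/[C:8](C1CC1)=[O:6]`, an unsaturated ketone.

As drawn, from left to right, this step is a four-electron ring opening of a 2H-oxete.

The one bond that is gone is O6-C7: it breaks, and the ring opens there. No new pair of atoms becomes bonded; what the product side has in place of the broken bond is a changed pattern of double bonds. C3-C7 rises to a double bond, C8-C3 drops to a single bond, and O6-C8 rises to a double bond, the carbonyl group of the ketone. The stereocentre at C7 is gone, and the double bond between C3 and C7 is drawn trans, with the methyl group and C8 on opposite sides.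

The class is one in which one molecule becomes another; a reaction energy here is the product side's energy less the reactant side's, taken between the reactant and the product, each at its lowest located minimum; everything here is at B3LYP-D3(BJ)/def2-SVP in the gas phase, the geometries and harmonic frequencies too. This step's reaction energy: -29.4 kcal/mol in electronic energy, -29.9 kcal/mol with zero-point energy; the correction is -0.5 kcal/mol. The correction is a change in zero-point energy, the energy that every vibration keeps even at absolute zero: no molecule is gained or lost here, so the correction reflects stiffer or softer vibrations, not more or fewer of them. Leaving the class aside and counting all 14,077 computed steps in which one molecule becomes another, none larger than 26 non-hydrogen atoms, the median correction is 0.0 kcal/mol, four in five from -0.9 kcal/mol to +1.8 kcal/mol; a step of an unknown class can go by its electronic reaction energy alone, give or take 1.8 kcal/mol. The 319 steps counted for this class have their median correction at -0.5 kcal/mol, and four in five of the corrections lie between -0.9 kcal/mol and -0.2 kcal/mol; this step's own correction lies inside that range. To estimate the reaction energy with zero-point energy of a further step of this class, take 0.5 kcal/mol off its electronic reaction energy and allow 0.4 kcal/mol (how far that range reaches from its median); the two margins come from how far the corrections scatter; the error of the level itself is in neither. Worked on this step, the rule by the count of molecules keeps -29.4 kcal/mol; computed: -29.9 kcal/mol; 0.5 kcal/mol apart, inside the count's margin of 1.8 kcal/mol. With the class's median, -29.4 kcal/mol less 0.5 kcal/mol, the estimate for this step, -29.9 kcal/mol, meets the computed value to the tenth; on this step the class's rule is the closer of the two.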